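Bonds to break in `O=[C:9]1[O:1][C@H:8]2[CH:3]=[CH:6][C@:7]1(Cl)[CH:5]=[C:2]2c1ccc(C(F)(F)F)cc1>>O=[C:9]=[O:1].FC(F)(F)c1ccc(-[c:2]2[cH:8][cH:3][cH:6][c:7](Cl)[cH:5]2)cc1`: C7-C9 and C8-O1, with no new link to make between atoms that start unconnected. The step drawn here, read from left to right, is a retro-Diels-Alder loss of carbon dioxide from the bicyclic adduct of a 2-pyrone and an alkyne. The reactant, for my notes, is built on a six-membered carbocycle, C7, C6, C3, C8, C2, C5, with drawn double bonds C6-C3 and C5-C2. Its two saturated carbons, C7 and C8, stand opposite each other in that ring and are bridged by the two-atom lactone link O1-C9: C7 bonds to the carbonyl carbon C9, and C8 bonds to the ring oxygen O1. C7 has no hydrogen: its four neighbours are C6, C5, C9 and a chlorine. C8 has C3, C2, O1 and one hydrogen. C2 bears a phenyl ring with a trifluoromethyl group para to the link, while C3, C5 and C6 each bear one hydrogen. C9 carries its carbonyl oxygen besides O1. On the product side, carbon dioxide, `O=[C:9]=[O:1]`, is the new small molecule, and O1-C9 rises to a double bond in it. The carbocycle is now a benzene ring in the biaryl `FC(F)(F)c1ccc(-[c:2]2[cH:8][cH:3][cH:6][c:7](Cl)[cH:5]2)cc1`, where C7 bears chlorine, C8 hydrogen and C2 the substituted phenyl ring, with C5 between C7 and C2. On geometries from B3LYP-D3(BJ)/def2-SVP throughout: electronic energies in the gas phase, with barriers from the reactant at its lowest located minimum. The barrier of this step: 14.5 kcal/mol at B3LYP-D3(BJ)/def2-SVP; 19.1 kcal/mol at ωB97M-V/def2-TZVP; the move, +4.6 kcal/mol. For that change the class's median is +4.8 kcal/mol over 357 steps computed alike; eight of ten lie between +4.3 kcal/mol and +5.3 kcal/mol; this step lies inside that span. Take the barrier at B3LYP-D3(BJ)/def2-SVP of a next step computed alike and add the median of its class; the barrier at ωB97M-V/def2-TZVP should lie within 0.5 kcal/mol of that: it held in eight of ten or more of these steps. On this step itself the barrier at B3LYP-D3(BJ)/def2-SVP lies 4.6 kcal/mol from the one at ωB97M-V/def2-TZVP; the median added brings it to 19.3 kcal/mol, 0.2 kcal/mol away: within the allowance. This step is itself among the 357 steps counted.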